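`CO[C-:1]([CH:6]=[CH2:3])[N+:8]#[C:9]C>>CO[C:1]1=[CH:6][CH2:3][C:9](C)=[N:8]1`

`C[C:9]#[N+:8][C-:1](c1cccc(F)c1)[CH:6]=[CH2:3]>>C[C:9]1=[N:8][C:1](c2cccc(F)c2)=[CH:6][CH2:3]1`

Taken from left to right as drawn, the one reaction is a 1,5-electrocyclisation of a C-vinyl nitrile ylide and so is the other.

The methoxy member and the 3-fluorophenyl member share the same open chain of five atoms, C3, C6, C1, N8 and C9, with a methyl group on C9. On the left-hand side of each, C3 is a terminal methylene joined to C6 by a double bond, C1 carries the formal negative charge, and N8 carries the formal positive charge and a triple bond to C9. The right-hand side of each is a neutral five-membered ring with one nitrogen in it. The bond that the right-hand side has and the left-hand side lacks is C3-C9, a new carbon-carbon single bond joining the two ends of the chain. C6-C3 drops to a single bond and C1-C6 rises to a double bond. The carbon-nitrogen triple bond is gone, with a carbon-nitrogen double bond between the same two atoms in its place, and both formal charges are gone as well.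

The one group that is changed stands on C1: a methoxy group, bonded through its oxygen, in the methoxy member, and a 3-fluorophenyl ring, bonded through a ring carbon, in the 3-fluorophenyl member. On both sides it sits directly on an atom whose bonds change, and that atom is one atom away from each end of the new bond. The fluorine stands meta to the ring carbon that carries the attachment.

What is compared throughout is the reaction energy at B3LYP-D3(BJ)/def2-SVP in the gas phase; one definition serves both members: right-hand side less left-hand side, taken between the reactant and the product, each at its lowest located minimum; the structures of reactants and products were optimised once, at B3LYP-D3(BJ)/def2-SVP, and their harmonic frequencies come from that level too; lower means further towards the negative; at 1.0 kcal/mol or less apart, two reaction energies are too close to call; free energy is meant at 298.15 K, with each molecule as an ideal gas at 1 atm.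

The methoxy member has a reaction energy of -45.8 kcal/mol in electronic energy, the 3-fluorophenyl member one of -42.9 kcal/mol: a difference of 2.9 kcal/mol, and the methoxy member lies lower.

In free energy, -41.8 kcal/mol is computed as the reaction energy of the methoxy member, -39.3 kcal/mol as that of the 3-fluorophenyl member: the methoxy member is lower in reaction energy by 2.5 kcal/mol.

On paper, the 3-fluorophenyl member's reaction forwards and the methoxy member's backwards add up to an exchange, whose energy is the 3-fluorophenyl member's reaction energy less the methoxy member's.

The shifts from electronic energy to free energy are +4.0 kcal/mol (the methoxy member) and +3.6 kcal/mol (the 3-fluorophenyl member); the difference was +2.9 kcal/mol and becomes +2.5 kcal/mol: a change of 0.4 kcal/mol.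

From 98 reactions of this class 112 pairs were formed and counted: a pair's difference changes by a median of 0.6 kcal/mol, against 3.9 kcal/mol for a reaction energy alone, both as sizes; in eight pairs out of ten the change is 1.1 kcal/mol or less; of 81 pairs with a lower member in electronic energy, that member is still the lower in free energy in 78, the other one in none, and the call is too close in 3; that count includes this pair.

For one more pair from the class, the difference in electronic energy is kept as the estimate in free energy, with 1.1 kcal/mol either way covering eight cases out of ten; the lower member stays the lower in 78 of 81 pairs that can be ranked; one reaction energy alone shifts by 3.9 kcal/mol in the median, at least double the 0.6 kcal/mol of a difference; the 1.1 kcal/mol reflects how the differences scatter, not how accurate the harmonic treatment is.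

This pair's own difference changes by 0.4 kcal/mol between the two settings, within the rule's 1.1 kcal/mol; the methoxy member stays the lower member, in electronic energy and in free energy.

How often such an estimate holds was counted on some computed cases of the class; for further cases it may hold less often.

The electronic reaction energies are better taken from ωB97M-V/def2-TZVP, which on the same geometries gives -54.4 kcal/mol for the methoxy member and -52.1 kcal/mol for the 3-fluorophenyl member.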